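Read the step as drawn, `CC(=O)c1cccc(-[n:3]2[n:4][c:6](C)[o:2][c:1]2=O)c1>>CC(=O)c1cccc([N-:3][N+:4]#[C:6]C)c1.O=[C:1]=[O:2]`, and start with the groups at its reacting atoms: C6 carries a methyl group, N3 carries a benzene ring, and C1 carries a carbonyl oxygen outside the ring. Where is the acetyl group? On that benzene ring, meta to N3.

The step drawn here, read from left to right, is a loss of carbon dioxide from a 1,3,4-oxadiazol-2(3H)-one to a nitrile imine.

What stands on the left side? One molecule, `CC(=O)c1cccc(-n2nc(C)oc2=O)c1`, whose ring has five members. And on the right? Two molecules: the nitrile imine `CC#[N+][N-]c1cccc(C(C)=O)c1` and carbon dioxide, `O=C=O`. Does anything enter from outside? No: every atom of the reactant reappears on the right side.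

Which bonds are gone? You can count two: C6-O2 breaks, and N3-C1 breaks. Which bonds are new between atoms that were unbonded? None: each pair of atoms bonded on the right side is bonded on the left as well.

What becomes of C1 and O2? They remain joined, and C1-O2 rises to a double bond. The carbonyl oxygen on C1 is the other oxygen of carbon dioxide. What becomes of the rest of the ring? It opens to a chain of N3, N4 and C6, and C6-N4 rises to a triple bond. Where are the formal charges? The reactant is drawn with none, while N3 carries a formal negative charge and N4 a formal positive charge in the nitrile imine, which is neutral overall.

For both reaction energies the reactant side's energy is taken off the product side's: a difference between the separate, relaxed molecules of the two sides; in this class one molecule becomes two; a single level serves throughout, B3LYP-D3(BJ)/def2-SVP in the gas phase, for geometries and harmonic frequencies too; each species counts as an ideal gas at 1 atm, 298.15 K. This step's reaction energy is 44.0 kcal/mol in electronic energy and 27.4 kcal/mol in free energy: a correction of -16.6 kcal/mol. The entropy term alone comes to -14.0 kcal/mol: two molecules move and turn freely where one did, and what was vibration is now free motion; the remaining -2.6 kcal/mol of the correction comes from zero-point energy and thermal enthalpy. Class aside, over 8,144 computed steps in which one molecule becomes two, none larger than 24 non-hydrogen atoms, the corrections have their median at -15.1 kcal/mol; -17.1 kcal/mol to -13.3 kcal/mol holds four in five; without a class to go by, the estimate is the electronic reaction energy less 15.1 kcal/mol, give or take 2.0 kcal/mol. That margin comes from the steps counted, most of which lose a small molecule, and does not hold for every class: many steps that split a molecule take off about 18 kcal/mol. Counting this class alone, 111 steps give a median correction of -16.4 kcal/mol, four in five between -16.9 kcal/mol and -15.7 kcal/mol; the step told here stands inside that range. To estimate the reaction energy in free energy of a further step of this class, take 16.4 kcal/mol off its electronic reaction energy and allow 0.7 kcal/mol (how far that range reaches from its median); both margins are on the correction between the two kinds of energy, neither on the level's own error. Here the rule by the count of molecules yields 28.9 kcal/mol and the calculation 27.4 kcal/mol: a gap of 1.5 kcal/mol, inside that rule's margin of 2.0 kcal/mol. With the class known, 44.0 kcal/mol less 16.4 kcal/mol comes to 27.6 kcal/mol, which leaves 0.2 kcal/mol to the computed 27.4 kcal/mol, inside the class's margin of 0.7 kcal/mol; the nearer estimate is the class's.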